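`CN1C[C:4]1([CH3:2])[CH:7](N)[CH:3]=[O:6]`

The bonds change within a ring of six atoms: O6, C3, C7, C4, C2 and H2. In the reactant `CN1C[C:4]1([CH3:2])[CH:7](N)[CH:3]=[O:6]` this ring stands open at one place, between the aldehyde oxygen O6 and the methyl hydrogen H2. C4 is a carbon of the three-membered nitrogen ring; it carries the methyl group with C2 and H2, and it is joined to C7, the carbon that bears the amino group and the aldehyde carbon C3.

What has to happen can be read off the products `CN1C[C:4]1=[CH2:2]` and `N/[CH:7]=[CH:3]/[OH:6]`. O6-H2 forms. C2-H2 breaks, and C4-C7 breaks, which cuts the molecule into two fragments. C4-C2 rises to a double bond, C3-C7 rises to a double bond, and C3-O6 drops to a single bond. The three-membered ring stays closed and ends up with a methylene group outside it; the other fragment is an enol with the amino group at its other alkene carbon.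

Several things are open. Does the hydrogen pass from carbon to oxygen in the same stage in which the carbon-carbon bond is cut, or is there a resting place on the way? Where on the path does the transition state lie? How high is the barrier?

Two conventions come first. For the bonds, charges are IAO charges and bond orders are Wiberg bond orders in the IAO basis. For the energies, energies are given in electronic energy at B3LYP-D3(BJ)/def2-SVP in the gas phase, unless something else is named, and a barrier is counted from the minimum at the reactant end of the path.

How many stages are there? In the calculation, the path has a single stage.

Where do the three atoms pairs stand in the middle of the path? The things to look at are the distance from H2 to O6, the hold of C2 on H2, and the gap between C4 and C7. There, 51% into the stretch of the path in which the bonds change, the electronic energy at B3LYP-D3(BJ)/def2-SVP in the gas phase stands at 47.8 kcal/mol above the minimum at the reactant end of the path; O6-H2 is 1.48 Å long (bond order 0.18), C2-H2 is 1.14 Å long (0.73), C4-C7 is 2.31 Å long (0.38).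

Where does each bond pass the midpoint of its own change? For the carbon-carbon bond, C4-C7 reaches half of its change at 41% of the stretch of the path in which the bonds change. For the two bonds to hydrogen, C2-H2 reaches half of its change at 58% of that stretch, and O6-H2 reaches half of its change at 59% of that stretch.

Where is the top of the path? According to the calculation, the transition state comes at 60% of that stretch, and judged by how far the bond changes have come, the transition state is late. As for the hydrogen at that place, C2-H2 and O6-H2 are about equally far along at the transition state.

What is left to do beyond the top? The same three distances are worth a look again, now on the product side. Here, 76% into the stretch of the path in which the bonds change, the electronic energy at B3LYP-D3(BJ)/def2-SVP in the gas phase stands at 48.1 kcal/mol above the minimum at the reactant end of the path; O6-H2 is 0.99 Å long (bond order 0.73), C2-H2 is 1.72 Å long (0.13), C4-C7 is 2.49 Å long (0.09).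

How high, then, is the climb? The path itself has a 53.6 kcal/mol barrier in electronic energy above the minimum at the reactant end of the path at B3LYP-D3(BJ)/def2-SVP in the gas phase. On the same geometries the second method yields a 61.9 kcal/mol barrier in electronic energy above the minimum at the reactant end of the path at ωB97M-V/def2-TZVP//B3LYP-D3(BJ)/def2-SVP in the gas phase.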